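Take the reaction as drawn, and look in it for the bonds that have to be made and broken: `COC(=O)[CH:2]=[N+:6]=[N-:9].CS(=O)(=O)[C:8]#[N:5]>>COC(=O)[C@H:2]1[N:6]=[N:9][N:5]=[C:8]1S(C)(=O)=O`. As drawn, from left to right, this step is a 1,3-dipolar cycloaddition of a diazo compound to a nitrile. Which bonds are they? C2-C8 and N9-N5 are the two that have to be made. None of the bonds breaks outright: C2-N6 drops to a single bond, and C8-N5 drops to a double bond.

What are the two molecules? On the left you have a diazo compound. C2 carries one hydrogen and a methyl ester group, and it is double-bonded to N6. That atom bears a formal plus charge and is double-bonded to N9, the end atom, which bears a formal minus charge. Its partner is a nitrile: C8 is triple-bonded to N5, and the other substituent on C8 is a methylsulfonyl group, joined through sulfur.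

Where are the reacting ends? C2 and N9 are the two ends of the three-atom chain C2, N6, N9, while C8 and N5 are the two atoms of the triple bond. So C2 meets C8, and N9 meets N5. Between N6 and N9 the drawing shows a double bond on both sides of the arrow.

What is new in the product? You get a neutral five-membered ring of C2, N6, N9, N5 and C8. C2 is now a stereocentre bearing its hydrogen and its ester group, and C8 bears the methylsulfonyl group. At the saddle point the reacting atoms form a ring of five atoms, and the ester carbonyl group is s-cis to the reacting C2-N6 double bond.

The geometries come from B3LYP-D3(BJ)/def2-SVP; the barriers, electronic energies in the gas phase, count from the separated molecules. This step's barrier is 3.6 kcal/mol at B3LYP-D3(BJ)/def2-SVP and 11.8 kcal/mol at ωB97M-V/def2-TZVP: it moves by +8.2 kcal/mol. Of its class 47 steps are computed alike: for them that move has a median of +3.5 kcal/mol, and eight of ten lie between +2.8 kcal/mol and +7.6 kcal/mol: this step lies over the upper end of that span. For a next step of this class computed alike: add the class's median to the barrier at B3LYP-D3(BJ)/def2-SVP and allow for 4.1 kcal/mol: in eight of ten or more of these steps the sum lay that near the barrier at ωB97M-V/def2-TZVP. This step's own sum, 7.1 kcal/mol, misses its barrier at ωB97M-V/def2-TZVP by 4.7 kcal/mol: more than the allowance; taken as it is, the barrier at B3LYP-D3(BJ)/def2-SVP misses that at ωB97M-V/def2-TZVP by 8.2 kcal/mol; this step is one of the 47 steps counted.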